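The drawing `C[C:1]#[N+:9][CH2-:3].FC(F)(F)[C:6]1=[CH:4]CCCC1>>C[C:1]1=[N:9][CH2:3][C@H:4]2CCCC[C@@:6]12C(F)(F)F` puts a methyl group on C1 and a trifluoromethyl group on C6. As drawn, from left to right, this step is a 1,3-dipolar cycloaddition of a nitrile ylide to an alkene. The ylide `C[C:1]#[N+:9][CH2-:3]` is a chain of three reacting atoms: C1 carries the methyl group and a triple bond to N9, N9 carries the formal positive charge, and C3 is a methylene end with the formal negative charge. The alkene `FC(F)(F)[C:6]1=[CH:4]CCCC1` is a six-membered ring with its double bond between C6 and C4. Besides that double bond, C6 bears the trifluoromethyl group and a ring methylene, and C4 bears one hydrogen and a ring methylene. C1-C6 forms between the methyl-bearing end of the ylide and the substituted alkene carbon. C3-C4 forms between the methylene end and the alkene carbon with the hydrogen. C6-C4 drops to a single bond. The product `C[C:1]1=[N:9][CH2:3][C@H:4]2CCCC[C@@:6]12C(F)(F)F` is drawn without formal charges and has a new five-membered ring of C1, N9, C3, C4 and C6, sharing C4 and C6 with the six-membered ring. In it C1 bears the methyl group and a double bond to N9, and C6 bears four carbons.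

Both barriers are electronic energies in the gas phase, counted from the separated molecules, on geometries from B3LYP-D3(BJ)/def2-SVP. -0.4 kcal/mol: by so much this step's barrier moves from M06-2X/def2-TZVP, 6.3 kcal/mol, to ωB97M-V/def2-TZVP, 5.9 kcal/mol. In its class the 250 steps computed alike have a median move of -0.2 kcal/mol; between -0.5 kcal/mol and +0.1 kcal/mol fall eight of ten moves: this step lies inside that span. The class's median move is small, -0.2 kcal/mol, so it is the allowance that counts; the ωB97M-V/def2-TZVP barrier of a next step computed alike is estimated from its M06-2X/def2-TZVP barrier by adding the class's median, and 0.3 kcal/mol is the allowance: for eight of ten or more of the counted steps the allowance was enough. With no median added, this step's two barriers, 6.3 kcal/mol and 5.9 kcal/mol, are 0.4 kcal/mol apart; the median puts the sum at 6.1 kcal/mol, a distance of 0.2 kcal/mol: within the allowance. This step does not belong to the 250 steps counted.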